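What does this step look like from its structures, and where on its path does its saddle point lie among the steps of its class?

Start at the reactant end of the path, before any bond has started to change. The whole reaction, with its reacting atoms labelled, is `C1CCN([C@@H:2]2C[CH:8]=[CH:5][CH:6]=[CH:7]2)C1>>C1CCN([C:2]2=[CH:7][CH:6]=[CH:5][CH2:8]C2)C1`. The step drawn here, read from left to right, is a [1,5]-sigmatropic hydrogen shift.

Take the molecule on the left atom by atom. It is a six-membered carbon ring with two double bonds, one between C8 and C5 and one between C6 and C7. C5 and C6 are joined by a single bond, and C8, C5, C6 and C7 each carry one hydrogen. The ring closes through two saturated carbons that stand side by side: C2, bonded to C7, and a methylene carbon without a label, bonded to C8. C2 is the substituted position. It bears H2 and the nitrogen of a pyrrolidine ring, a saturated five-membered ring of four carbons and that nitrogen, and it is drawn as a stereocentre.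

Now compare the two ends. H2 starts on C2 and ends on C8, so H2-C2 breaks and H2-C8 forms: one bond forms and one breaks. Read along the labelled chain, the atoms run from C2 through C7, C6 and C5 to C8, and the double bonds move along this same chain. C2-C7 rises to a double bond, and C6-C5 rises to a double bond. C7-C6 drops to a single bond, and C5-C8 drops to a single bond. The methylene carbon without a label links C2 and C8 the other way round the ring, and its bonds stay as drawn.

The molecule on the right keeps both rings. Its double bonds lie between C2 and C7 and between C5 and C6. C2 no longer carries a hydrogen, and the nitrogen now sits directly on that double-bonded carbon. C8 has become a methylene carbon, with the former H2 beside the hydrogen it already had, and it bears no substituent other than these two hydrogens. So the nitrogen stands on the carbon that H2 departs from, and the methylene carbon without a label stands next to both C2 and C8.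

The path was traced from its saddle point down to these two ends.

Counted from the minimum at the reactant end of the path, the energies are electronic, at B3LYP-D3(BJ)/def2-SVP in the gas phase; how far a bond has come is measured by the share made of its change in Wiberg bond order from end to end of the path. The step has a barrier of 33.0 kcal/mol and a reaction energy of -13.4 kcal/mol. The saddle point in numbers: H2-C8 1.63 Å (bond order 0.38) and H2-C2 1.53 Å (bond order 0.43). At the saddle point the two forming and breaking bonds have come 46% of their way on the mean; its class, 508 steps computed alike, has a median of 49%, with eight of ten from 47% to 51%: this step lies at the lower edge of that span, within a point of its end. Of these steps the half with a reaction energy of -3.4 kcal/mol or under has its saddle points at a median of 49%, the other half at 50%: within a point of each other: in this class the two halves do not part; this step is of the half with the lower reaction energies. From class to class: of the 87 classes computed alike, the third whose median reaction energies are the most downhill (-107.9 kcal/mol to -31.5 kcal/mol) has its classes' saddle points at a median of 27%, the middle third 39%, the third at the uphill end (-9.5 kcal/mol to +39.7 kcal/mol) 51%; this step's class, at -3.4 kcal/mol, is of the last third; for related steps textbooks know this direction, the more downhill the earlier the saddle point, as the Hammond postulate. In this step's class the bonds have come within 2 points of the class's median in eight of ten or more of the steps: so much to allow for on a next step of the class.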